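`Fc1ccc([CH2:11]/[CH:2]=[CH:3]\[CH:7]=[CH:9]/[CH:10]=[CH2:1])cc1>>Fc1ccc(/[CH:11]=[CH:2]/[CH:3]=[CH:7]\[CH:9]=[CH:10]/[CH3:1])cc1`

`CC(C)(C)[CH2:11]/[CH:2]=[CH:3]\[CH:7]=[CH:9]/[CH:10]=[CH2:1]>>CC(C)(C)/[CH:11]=[CH:2]/[CH:3]=[CH:7]\[CH:9]=[CH:10]/[CH3:1]`

Read from left to right, both reactions drawn here are of one class: each is a [1,7]-sigmatropic hydrogen shift.

Same in both members: an open chain of seven carbons, read in the order C11, C2, C3, C7, C9, C10, C1, with three conjugated double bonds and a methylene end at C1. C11 is the saturated carbon at the other end of the chain, and it carries H11, a second hydrogen and one group. The H11-C11 bond breaks and the H11-C1 bond forms, in the same step. C11-C2, C3-C7 and C9-C10 each rise to a double bond; C2-C3, C7-C9 and C10-C1 each drop to a single bond.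

The one change from member to member is the group on C11. In the 4-fluorophenyl member it is a benzene ring bonded to C11 through one ring carbon, with fluorine para to that carbon. In the tert-butyl member it is a quaternary carbon bearing three methyl groups. Either way the group sits directly on a reacting atom, the carbon that gives up H11. Both products are open-chain trienes: C1 is now a methyl end, and C11 is a doubly bonded carbon carrying one hydrogen and the group.

Gaps of 1.0 kcal/mol or less are left uncalled; the two barriers have the same kind of zero: the reactant at its lowest located minimum; the level and the medium stay the same throughout: B3LYP-D3(BJ)/def2-SVP, in the gas phase; both kinds of energy are computed on one set of geometries, optimised at B3LYP-D3(BJ)/def2-SVP, with the harmonic frequencies from there; the free energies are for 298.15 K, each molecule taken as an ideal gas at 1 atm.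

For the 4-fluorophenyl member the barrier in electronic energy is 18.2 kcal/mol, for the tert-butyl member it is 21.4 kcal/mol; between the two lies a gap of 3.2 kcal/mol, the 4-fluorophenyl member being the lower.

In free energy the calculation gives 18.0 kcal/mol for the 4-fluorophenyl member and 20.2 kcal/mol for the tert-butyl member: the 4-fluorophenyl member has the lower barrier, by 2.2 kcal/mol.

The change from electronic energy to free energy moves the 4-fluorophenyl member's barrier by -0.2 kcal/mol and the tert-butyl member's by -1.2 kcal/mol; taken as the tert-butyl member's barrier less the 4-fluorophenyl member's, the gap is +3.2 kcal/mol in electronic energy and +2.2 kcal/mol in free energy, a move of 1.0 kcal/mol.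

For the 165 pairs counted in this class, which 68 reactions make up, 0.7 kcal/mol is the median size of a barrier's move and 0.3 kcal/mol that of a gap's; eight of ten gaps move by 0.6 kcal/mol or less; the order that is called in electronic energy, in 103 pairs, stands in free energy in 80, is turned round in none and is too close to call in 23; this pair is one of those counted.

With a further pair of the class in view, carry the gap over from electronic energy to free energy unchanged and allow 0.6 kcal/mol, which covers eight cases of ten; against a gap's 0.3 kcal/mol, a barrier's own median move is 0.7 kcal/mol: twice as much or more; none of these numbers says how accurate the harmonic treatment is.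

Worked on this pair: a move of 1.0 kcal/mol, beyond the allowance of 0.6 kcal/mol; the pair's order holds: the 4-fluorophenyl member has the lower barrier in electronic energy and in free energy.

How often such an estimate holds was counted on some computed cases of the class; for further cases it may hold less often.

Outside that comparison, on the same geometries, the more reliable ωB97M-V/def2-TZVP gives electronic barriers of 25.2 kcal/mol for the 4-fluorophenyl member and 27.5 kcal/mol for the tert-butyl member.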